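Start with the two molecules as drawn. `O=[C:4]1CN[CH2:7]1` is a four-membered ring that holds a ketone carbon, C4, with a methylene group on each side and a nitrogen bearing one hydrogen opposite the carbonyl. C7 is one of those two methylene carbons, bonded to C4 on one hand and to the nitrogen on the other. The partner, `C=[C:3]=[O:1]`, is a chain of three heavy atoms: a terminal methylene carbon, the central carbon C3, and the oxygen O1, with a double bond drawn on each side of C3.

The product `C=[C:3]1[CH2:7]NC[C:4](=O)[O:1]1` is a six-membered ring. To get there, the pair C3 and O1 has to slip in between C7 and C4. The ring bond C7-C4 breaks. In its place C7-C3 forms, and C4-O1 forms as well. The bond C3-O1 drops to a single bond and ends up inside the ring, so C4 turns from a ketone carbon into the carbonyl carbon of a cyclic ester. The methylene end of the second partner stays outside the ring, still doubly bonded to C3. With labels the whole change reads `O=[C:4]1CN[CH2:7]1.C=[C:3]=[O:1]>>C=[C:3]1[O:1][C:4](=O)CN[CH2:7]1`.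

At the saddle point the reacting atoms C7, C3, O1 and C4 form a ring of four atoms. The saddle point and the minima on both sides were optimised at B3LYP-D3(BJ)/def2-SVP, and every other level was applied as a single point to those same structures.

Two things are open for a chemist who wants to quote a number for this insertion. How high is the barrier? And by how much does the answer differ with the level named beside it?

A word on conventions comes before any energy: what follows is electronic energy at B3LYP-D3(BJ)/def2-SVP in the gas phase wherever nothing else is named, with each barrier counted from the separated molecules.

As for the height, on the geometries optimised at B3LYP-D3(BJ)/def2-SVP, the saddle point's and those of the minima on both sides, the barrier in electronic energy above the separated molecules in the gas phase comes to 50.0 kcal/mol at B3LYP-D3(BJ)/def2-SVP, 55.5 kcal/mol at B3LYP/def2-SVP, 54.0 kcal/mol at M06-2X/def2-TZVP and 53.9 kcal/mol at ωB97M-V/def2-TZVP.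

Next come the differences, level by level in the same order. To begin, set against B3LYP-D3(BJ)/def2-SVP, B3LYP/def2-SVP//B3LYP-D3(BJ)/def2-SVP raises the barrier, counted from the separated molecules, by 5.5 kcal/mol, both in electronic energy in the gas phase. Turning to the next level, set against B3LYP-D3(BJ)/def2-SVP, M06-2X/def2-TZVP//B3LYP-D3(BJ)/def2-SVP raises the barrier, counted from the separated molecules, by 4.0 kcal/mol, both in electronic energy in the gas phase. Finally, set against B3LYP-D3(BJ)/def2-SVP, ωB97M-V/def2-TZVP//B3LYP-D3(BJ)/def2-SVP raises the barrier, counted from the separated molecules, by 4.0 kcal/mol, both in electronic energy in the gas phase.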